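The first thought on seeing `F[C:6]([CH:8]=[CH2:4])=[CH2:5].FC[CH:9]=[O:1]>>FC[C@H:9]1[CH2:4][CH:8]=[C:6](F)[CH2:5][O:1]1` concerns which atoms must meet. The drawing answers that directly: C4-C9 forms and C5-O1 forms, so O1, C9, C4, C8, C6 and C5 close a six-membered ring. The same drawing shows that C9-O1 drops to a single bond, that C4-C8 and C6-C5 drop to single bonds, and that C8-C6 rises to a double bond. As drawn, from left to right, this step is a hetero-Diels-Alder reaction of a diene with a heterodienophile. Partner A is `[CH2:4]=[CH:8][C:6](=[CH2:5])F`, which bears C4, C5, C6 and C8, and partner B is `[O:1]=[CH:9]CF`, which bears O1 and C9. In partner A the fluorine sits on C6, an inner carbon of the diene, and C4 and C5 are both methylene ends. In partner B the carbonyl carbon C9 bears the fluoromethyl group, and O1 is the carbonyl oxygen. The product keeps both substituents on those same carbons, and C9 is its stereocentre. The path treated here is the endo one.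

The drawing leaves open how hard all this is. The forecaster reasoned that a simple aldehyde was a poor dienophile toward an unactivated diene. It thought that the fluorine on C6 would polarize the encounter only weakly. The fluorine of partner B should help a little by lowering the acceptor orbital of the carbonyl. Without a Lewis acid, the barrier should stand clearly above that of an activated pair of partners. The forecaster reasoned that C9 was the electrophilic end and that C4 was the nucleophilic end, but was probably mistaken about C4, as π donation from the fluorine on C6 should make C5 the diene's more nucleophilic end. It expected C4-C9 to be the tighter contact at the transition state, and it expected C5-O1 to stay long. The forecaster judged that long forming bonds and a diene not yet flattened would mark an early transition state.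

The energies need a stated setting. The setting, unless another is named: electronic energy, ωB97M-V/def2-TZVP//B3LYP-D3(BJ)/def2-SVP, the gas phase, with a barrier measured from the separated molecules. The orbitals of the two partners come next. The calculation places the HOMO of partner A at -6.6 eV at B3LYP-D3(BJ)/def2-SVP, beside the LUMO of partner B at -1.3 eV at B3LYP-D3(BJ)/def2-SVP. Of the two possible pairings, the gap from the HOMO of partner A to the LUMO of partner B at B3LYP-D3(BJ)/def2-SVP, 5.3 eV, is smaller than the gap from the HOMO of partner B to the LUMO of partner A at B3LYP-D3(BJ)/def2-SVP, 6.2 eV. The saddle point itself can be taken apart into the cost of deforming each molecule and the interaction between the deformed molecules. The 26.3 kcal/mol of electronic energy to distort partner A, the 14.8 kcal/mol of electronic energy to distort partner B and the electronic interaction energy of -21.4 kcal/mol between them add up to the barrier of 19.7 kcal/mol in electronic energy above the separated molecules at B3LYP-D3(BJ)/def2-SVP in the gas phase. Compared partner by partner, the electronic distortion energy of partner B at B3LYP-D3(BJ)/def2-SVP in the gas phase, 14.8 kcal/mol, is smaller than that of partner A, 26.3 kcal/mol.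

How high does the pair have to climb on the energy surface? With the saddle point and the minima on both sides kept as optimised at B3LYP-D3(BJ)/def2-SVP, the barrier in electronic energy above the separated molecules in the gas phase comes to 19.7 kcal/mol at B3LYP-D3(BJ)/def2-SVP, 18.9 kcal/mol at B3LYP-D3(BJ)/6-31G(d), 25.5 kcal/mol at M06-2X/def2-TZVP, 23.2 kcal/mol at ωB97X-D/def2-SVP and 25.9 kcal/mol at ωB97M-V/def2-TZVP. The blind forecast of 27.5 kcal/mol for the barrier in electronic energy above the separated molecules at ωB97M-V/def2-TZVP//B3LYP-D3(BJ)/def2-SVP in the gas phase turned out 1.6 kcal/mol too high, which counts as a hit. The path has a single stage. The overall balance of the step is a -28.4 kcal/mol reaction energy between the separate, relaxed molecules of the two sides, in electronic energy at ωB97M-V/def2-TZVP//B3LYP-D3(BJ)/def2-SVP in the gas phase.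

The geometry of the saddle point is the next question. The optimised structure has C4-C9 at 1.99 Å at the transition state. The forecast of 2.10 Å for C4-C9 turned out 0.11 Å too long, which counts as a hit. The oxygen end of the new ring shows C5-O1 at 2.08 Å. The forecast of 2.45 Å for C5-O1 turned out 0.37 Å too long. For comparison, the finished ring has C4-C9 at 1.53 Å at the product end of the path and C5-O1 at 1.41 Å.

Electron counts and bond orders describe the same structure in another way. Bond orders are Wiberg bond orders in the IAO basis and charges are IAO charges, at B3LYP-D3(BJ)/def2-SVP. Between the molecules, partner A has given up 0.21 e of charge at the transition state, and partner B has taken up 0.21 e of charge at the transition state. Atom by atom, the computed structures give a charge of -0.37 e on O1 at the reactant end of the path and a charge of -0.45 e on O1 at the transition state. The diene end that meets the oxygen carries a charge of -0.33 e on C5 at the reactant end of the path and a charge of -0.18 e on C5 at the transition state. Inside partner A, the saddle point has a C8-C6 bond order of 1.38 and a C4-C8 bond order of 1.39. The remaining drawn changes appear as a C6-C5 bond order of 1.45 and a C9-O1 bond order of 1.43. For the new bonds, the bond order of C4-C9 at the transition state, 0.49, is larger than that of C5-O1, 0.34. Set against the whole path, C4-C9 stands at 49% of its change in bond order at the transition state, and C5-O1 stands at 35% of its change in bond order. The two forming bonds have made 42% of their change in bond order on average. The blind forecast that the transition state would be early does not hold: this is a central transition state.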